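`CO[B:7](OC)[CH2:8][C:5]#[CH:6].C[CH:3]=[O:4]`

Two methoxy groups sit on the boron atom B7 of `C#CCB(OC)OC`, and a methyl group sits on the carbonyl carbon C3 of acetaldehyde, `CC=O`. With labels on the reacting atoms, the step is drawn as `CO[B:7](OC)[CH2:8][C:5]#[CH:6].C[CH:3]=[O:4]>>CO[B:7](OC)[O:4][C@@H:3](C)[CH:6]=[C:5]=[CH2:8]`. As drawn, from left to right, this step is a propargylboration of an aldehyde, in which the far end of the triple bond takes the carbonyl carbon over a ring of six. On the left, B7 is bonded to the methylene carbon C8, which stands next to the alkyne carbon C5. The triple bond runs from C5 to the terminal carbon C6, which carries one hydrogen. In the second molecule, the carbonyl oxygen O4 is double-bonded to C3, which also carries one hydrogen. On the right stands a single molecule, `[CH2:8]=[C:5]=[CH:6][C@H:3](C)[O:4][B:7](OC)OC`, which holds every atom of both partners. New on this side is C6-C3, a carbon-carbon bond between the former alkyne terminus and the former carbonyl carbon. Also new is B7-O4, a boron-oxygen bond, which gives the boron three oxygen atoms and makes the product a borate ester. C8-B7 is gone, so the boron no longer has a bond to carbon. C5-C8 rises to a double bond, C6-C5 drops to a double bond, and O4-C3 drops to a single bond. The chain of C6, C5 and C8 is now an allene, with C5 standing between its two double bonds and C8 as a methylene end. C3 now bears four different groups and is a stereocentre, drawn in one configuration. The class is one in which two molecules become one; geometries, harmonic frequencies and energies are all computed at B3LYP-D3(BJ)/def2-SVP in the gas phase; each reaction energy is the difference between the separate, relaxed molecules of the two sides: what the product side has, less what the reactant side has; free energies are for ideal gases at 298.15 K, each species at 1 atm. For this step the calculation gives a reaction energy of -47.6 kcal/mol in electronic energy and of -32.0 kcal/mol in free energy: its correction is +15.6 kcal/mol. +12.7 kcal/mol is the entropy term by itself: two freely moving molecules have become one, which trades translation and rotation for vibration; beside the entropy term stands +2.9 kcal/mol of zero-point energy and thermal enthalpy. Over all 22,021 computed steps in which two molecules become one, whatever their class, none larger than 28 non-hydrogen atoms, +18.1 kcal/mol is the median correction, and from +16.1 kcal/mol to +19.7 kcal/mol lie four in five; without a class to go by, the estimate is the electronic reaction energy plus 18.1 kcal/mol, give or take 2.0 kcal/mol. The margin is too narrow for some kinds of joining, though, whose correction is only about 15 kcal/mol. Among 34 counted steps of this class the median correction is +15.9 kcal/mol; +14.8 kcal/mol to +16.7 kcal/mol holds four in five; the step told here stands inside that range. The reaction energy in free energy of a further step of this class is estimated by its electronic reaction energy plus 15.9 kcal/mol, the margin being 1.1 kcal/mol, as far as that range reaches from the median; a margin here is on the correction alone, not on the reaction energy's own accuracy. This step by the coarser rule: -29.5 kcal/mol, against -32.0 kcal/mol from the calculation, a gap of 2.5 kcal/mol, outside that rule's margin of 2.0 kcal/mol. With the class known, -47.6 kcal/mol plus 15.9 kcal/mol comes to -31.7 kcal/mol, which leaves 0.3 kcal/mol to the computed -32.0 kcal/mol, inside the class's margin of 1.1 kcal/mol; here the class's rule comes nearer.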